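`O=c1o[cH:4][cH:2][cH:9][cH:8]1.C[C:5](C=O)=[CH2:1]`

Reading the drawing before anything else. In the ring partner, C4 sits next to the ring oxygen and C8 sits next to the lactone carbonyl carbon. C2 and C9 lie between them, so C4, C2, C9 and C8 run in a row around the six-membered ring. In the open-chain partner, C5 carries a methyl group and an aldehyde group, and C1 is a bare methylene end double-bonded to C5. The step as drawn: `O=c1o[cH:4][cH:2][cH:9][cH:8]1.C[C:5](C=O)=[CH2:1]>>C[C@@:5]1(C=O)[C@H:4]2OC(=O)[C@H:8]([CH:9]=[CH:2]2)[CH2:1]1`. The step drawn here, read from left to right, is a Diels-Alder reaction of a 2-pyrone with an alkene. Two bonds form, C8-C1 and C4-C5. C1-C5 drops to a single bond, C9-C2 rises to a double bond, and C5 ends up quaternary in a bicyclic lactone.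

From the structures alone, one would expect both new bonds to form in a single concerted event with no intermediate. The forecaster reasoned that both partners were electron-poor and that the ring would give up its conjugation, so the barrier should exceed that of a typical activated cycloaddition. The forecaster argued that C1 would be the open, more electrophilic end of the alkene. Bonding at the substituted C5 should be harder, so C8-C1 should change before C4-C5. The forecaster concluded that the transition state would be central.

Now the path, with C8-C1 and C4-C5 as the two bonds to watch. The level is B3LYP-D3(BJ)/def2-SVP in the gas phase, the energies are given in electronic energy and a barrier is counted from the complex of the two partners, unless something else is named. Charges are IAO charges and bond orders are Wiberg bond orders in the IAO basis. Once 3% of the stretch of the path in which the bonds change lies behind, the electronic energy at B3LYP-D3(BJ)/def2-SVP in the gas phase has come to 7.0 kcal/mol above the complex of the two partners; C8-C1 measures 2.57 Å (bond order 0.08), C4-C5 measures 2.83 Å (0.04).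

Where does the transition state lie? The transition state is reached at 45% of the stretch of the path in which the bonds change. The blind forecast that the transition state would be central holds: the two forming bonds have made 40% of their change in bond order at the transition state, on average: by that measure (under 40% early, over 60% late) it is central; where it lies on the way, in per cent of the stretch, is another measure.

How high is the barrier? The calculation gives a 22.3 kcal/mol barrier at ωB97M-V/def2-TZVP//B3LYP-D3(BJ)/def2-SVP in the gas phase, in electronic energy, above the complex of the two partners, and beside it a 19.0 kcal/mol barrier at B3LYP-D3(BJ)/def2-SVP in the gas phase, in electronic energy, above the complex of the two partners. The blind forecast of 25.0 kcal/mol for the barrier in electronic energy above the complex of the two partners at B3LYP-D3(BJ)/def2-SVP in the gas phase proved 6.0 kcal/mol too high.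

Do the two forming bonds change together or one after the other? The blind forecast that C8-C1 would change before C4-C5 along the path holds: along the path C4-C5 lags behind C8-C1. Bond by bond, C8-C1 is half changed at 44% of the stretch of the path in which the bonds change; C4-C5 is half changed at 64% of that stretch. As for the course of the whole change, the blind forecast that the path would run in one stage holds: along the path the bonds change in one stage.

Past the transition state, look again at C8-C1 and C4-C5. Once 49% of the stretch of the path in which the bonds change lies behind, the electronic energy at B3LYP-D3(BJ)/def2-SVP in the gas phase has come to 18.6 kcal/mol above the complex of the two partners; C8-C1 measures 1.95 Å (bond order 0.57), C4-C5 measures 2.40 Å (0.30). From the point at 49% of that stretch the energy has 34.4 kcal/mol yet to fall to the minimum at the product end of the path. The step comes out with a reaction energy of -15.8 kcal/mol at B3LYP-D3(BJ)/def2-SVP in the gas phase, in electronic energy, between the minima at the two ends of the path. With the geometries unchanged, a better level, ωB97M-V/def2-TZVP, gives this step a reaction energy of -23.1 kcal/mol.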